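When people quote "the barrier" of a step, which number do they mean, and how many of them are there for one saddle point?

Let us take a concrete case and look at the drawing before any energy: `Fc1cccc([C@H:7]2[CH2:4][C:8](C(F)(F)F)=[N:6]2)c1>>Fc1cccc(/[CH:7]=[N:6]/[C:8](C(F)(F)F)=[CH2:4])c1`. The reactant carries a four-membered ring with one nitrogen in it. C7 bears a hydrogen and a meta-fluorophenyl group. C8 bears the trifluoromethyl group and is double-bonded to N6. C4 is a plain methylene, lying between C7 and C8.

The step drawn here, read from left to right, is a four-electron ring opening of a 1-azetine.

Reading the two sides against each other, C4-C7 breaks, which opens the ring. C4-C8 rises to a double bond, N6-C7 rises to a double bond, and C8-N6 drops to a single bond. The product is an open chain with the trifluoromethyl group still on C8 and the aryl group still on C7.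

So there is one saddle point between these two structures, and three questions to put to it. How high does it stand? Does its height change with the kind of energy we quote? And from which minimum do we count?

Energies are given in electronic energy at ωB97M-V/def2-TZVP//B3LYP-D3(BJ)/def2-SVP in the gas phase, unless something else is named, and a barrier is counted from the reactant at its lowest located minimum. For this ring opening the calculation gives a barrier in electronic energy above the reactant at its lowest located minimum at ωB97M-V/def2-TZVP//B3LYP-D3(BJ)/def2-SVP in the gas phase that comes to 30.4 kcal/mol.

Now walk along the kinds of energy, one at a time. With the vibrational correction added, we have a barrier in electronic energy with zero-point energy above the reactant at its lowest located minimum at ωB97M-V/def2-TZVP//B3LYP-D3(BJ)/def2-SVP in the gas phase that comes to 28.8 kcal/mol. The next kind brings a barrier in enthalpy above the reactant at its lowest located minimum at ωB97M-V/def2-TZVP//B3LYP-D3(BJ)/def2-SVP in the gas phase that comes to 28.7 kcal/mol.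

The next kind is the one that enters a rate constant: the work needed, at a given temperature and pressure, to carry the reactant over to the transition state. Its harmonic form here is a barrier in free energy (harmonic, 1 atm) above the reactant at its lowest located minimum at ωB97M-V/def2-TZVP//B3LYP-D3(BJ)/def2-SVP in the gas phase that comes to 29.3 kcal/mol. The same move can also be stated as a shift: going from electronic energy to free energy (harmonic, 1 atm) at B3LYP-D3(BJ)/def2-SVP in the gas phase lowers the barrier, counted from the reactant at its lowest located minimum, by 1.1 kcal/mol. Treating the soft vibrations differently gives a barrier in free energy (low modes after Grimme, 1 atm) above the reactant at its lowest located minimum at ωB97M-V/def2-TZVP//B3LYP-D3(BJ)/def2-SVP in the gas phase that comes to 29.0 kcal/mol.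

The standard state is the last choice on this ladder. Changing it in the harmonic treatment gives a barrier in free energy (harmonic, 1 M) above the reactant at its lowest located minimum at ωB97M-V/def2-TZVP//B3LYP-D3(BJ)/def2-SVP in the gas phase that comes to 29.3 kcal/mol. Changing it in the other treatment gives a barrier in free energy (low modes after Grimme, 1 M) above the reactant at its lowest located minimum at ωB97M-V/def2-TZVP//B3LYP-D3(BJ)/def2-SVP in the gas phase that comes to 29.0 kcal/mol.

That leaves the starting point of the count. The minimum at the reactant end of the path is a zero of its own, and from it the calculation has a barrier in electronic energy above the minimum at the reactant end of the path at ωB97M-V/def2-TZVP//B3LYP-D3(BJ)/def2-SVP in the gas phase that comes to 30.4 kcal/mol.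

Finally, where does the step lead? The ring opening has a -8.3 kcal/mol reaction energy in electronic energy between the minima at the two ends of the path at ωB97M-V/def2-TZVP//B3LYP-D3(BJ)/def2-SVP in the gas phase. It also has a -14.0 kcal/mol reaction energy in electronic energy between the minima at the two ends of the path at B3LYP-D3(BJ)/def2-SVP in the gas phase.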